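`C[S@:9](=[O:6])[CH2:3]/[CH:1]=[CH:4]/C1CC1>>C[S:9][O:6][C@@H:4](C1CC1)[CH:1]=[CH2:3]`

`C[S@@:9](=[O:6])[CH2:3]/[CH:1]=[CH:4]/c1ccc([N+](=O)[O-])cc1>>C[S:9][O:6][C@H:4](c1ccc([N+](=O)[O-])cc1)[CH:1]=[CH2:3]`

One class holds both reactions shown: taken from left to right as drawn, either one is a [2,3]-sigmatropic rearrangement of an allylic sulfoxide or selenoxide (the Mislow-Evans type).

One group separates the two structures: the cyclopropyl member carries a cyclopropyl ring where the 4-nitrophenyl member carries a 4-nitrophenyl ring. On the left-hand side of each stands an allylic sulfoxide. Sulfur S9 bears a methyl group, a double bond to oxygen O6 and the methylene carbon C3; C3 is joined to C1, and C1 is double-bonded to C4, which bears the changed group and one hydrogen. On the right-hand side stands a sulfenate ester. S9 has the methyl group and O6 as its two partners, O6 is bonded to C4, and C4 is a saturated carbon bearing the changed group, one hydrogen and a vinyl group made up of C1 and C3. Sulfur is drawn as a stereocentre on the left, C4 on the right.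

Both reactions change the same bonds. C4-O6 forms and C3-S9 breaks. C1-C3 rises to a double bond, C4-C1 drops to a single bond, and S9-O6 drops to a single bond.

The changed group sits on C4 on both sides, directly on an atom whose bonds change. In the cyclopropyl member C4 is bonded to a carbon of the three-membered ring. In the 4-nitrophenyl member C4 is bonded to a carbon of the benzene ring, and the nitro group stands at the ring position opposite that carbon, neither on nor next to an atom whose bonds change.

At neither level is a structure relaxed again: reactants and products stand as optimised at B3LYP-D3(BJ)/def2-SVP; for both members the reaction energy is taken between the reactant and the product, each at its lowest located minimum, right-hand side less left-hand side; only the level changes; the reaction energies stay electronic and in the gas phase; two reaction energies within 1.0 kcal/mol of each other are too close to call; otherwise the more negative one is named as the lower.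

At B3LYP-D3(BJ)/def2-SVP the cyclopropyl member shows a reaction energy of -7.5 kcal/mol, the 4-nitrophenyl member one of -4.7 kcal/mol; the difference comes to 2.8 kcal/mol, and the lower value belongs to the cyclopropyl member.

For the reaction energy at B3LYP-D3(BJ)/def2-TZVP the calculation returns 5.2 kcal/mol for the cyclopropyl member and 7.9 kcal/mol for the 4-nitrophenyl member, so that the cyclopropyl member lies 2.7 kcal/mol lower.

Run the 4-nitrophenyl member's reaction forwards and the cyclopropyl member's backwards, on paper: the energy of that exchange is the 4-nitrophenyl member's reaction energy less the cyclopropyl member's.

Between B3LYP-D3(BJ)/def2-SVP and B3LYP-D3(BJ)/def2-TZVP the shifts in reaction energy are +12.7 kcal/mol for the cyclopropyl member, +12.6 kcal/mol for the 4-nitrophenyl member; the difference between the two changes by 0.1 kcal/mol, from +2.8 kcal/mol to +2.7 kcal/mol.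

The count for this class covers 155 pairs built from 130 reactions: the median sizes are 11.9 kcal/mol for the shift of a reaction energy and 0.5 kcal/mol for the change of a difference; in eight pairs out of ten the change stays at 1.0 kcal/mol or less; a lower member is named at B3LYP-D3(BJ)/def2-SVP in 103 pairs; at B3LYP-D3(BJ)/def2-TZVP that member stays lower in 83, gives way in 1, and the call is too close in 19; this pair was itself counted for the class.

On a further pair from this class, the difference at B3LYP-D3(BJ)/def2-SVP is kept as the estimate at B3LYP-D3(BJ)/def2-TZVP, with 1.0 kcal/mol either way covering eight cases out of ten; in 83 of the 103 ranked pairs the lower member stays the same; a difference changes by 0.5 kcal/mol in the median, a reaction energy on its own shifts by 11.9 kcal/mol: at least twice as much; what is measured is the change of level, not the error of either level.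

Carried over unchanged, this pair's difference would be off by 0.1 kcal/mol, within the 1.0 kcal/mol allowed; at B3LYP-D3(BJ)/def2-SVP as at B3LYP-D3(BJ)/def2-TZVP, the lower reaction energy belongs to the cyclopropyl member.

How often such an estimate holds was counted on some computed cases of the class; for further cases it may hold less often.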